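Bonds to make and break in `O=C(C(F)F)[N:5]=[S@@:2](c1ccccc1)[CH2:8][CH3:3]>>[CH2:3]=[CH2:8].O=C(C(F)F)[NH:5][S:2]c1ccccc1`: H3-N5 forms, H3-C3 and C8-S2 break. The step drawn here, read from left to right, is a syn elimination of a sulfilimine over five centres, the nitrogen taking the beta hydrogen, giving an alkene and a sulfenamide.

The reactant is one molecule. S2 carries three groups as drawn: a phenyl ring, an ethyl group bonded through C8, and N5, and the drawing marks a defined configuration at S2. C8 is the methylene carbon of the ethyl group, bonded to S2; C3 is its methyl carbon, with H3 as one of three hydrogens. N5 is drawn double-bonded to S2 and has no hydrogen in the reactant. Its other neighbour is a carbonyl carbon, which bears a difluoromethyl group. H3 passes from C3 to N5. C8 parts from S2, and C3-C8 rises to a double bond, which gives ethene, with C3 and C8 as its two methylene ends. The other product is a difluoroacetamide whose N5 carries the former H3 and a phenylsulfanyl group. In that product S2 has two neighbours, N5 and the phenyl ring, the sulfur-nitrogen link is drawn single, and no configuration is marked at S2. The reactant and both products are drawn with no formal charges.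

Every barrier is taken from the reactant at its lowest located minimum; no structure was relaxed in a solvent model: each such model acts on the gas-phase geometries as they are; all barriers rest on electronic energies from B3LYP-D3(BJ)/def2-SVP. In the gas phase this step's barrier is 23.0 kcal/mol; in a conductor-like polarizable continuum model of acetonitrile it is 25.0 kcal/mol, and the shift is +2.0 kcal/mol. In the class as counted, 75 steps, this change of medium moves the barrier by +3.2 kcal/mol in the median; +1.2 kcal/mol to +4.6 kcal/mol covers eight of ten steps; this step belongs to those counted and lies within that span. When a further step of the class is taken up, add 3.2 kcal/mol to its barrier in the gas phase to estimate the one in the conductor-like model of acetonitrile, the margin being 2.0 kcal/mol (so far does the span reach from its median); the margin is on the shift alone, not on how true the continuum model is; more than half of the median shift is margin here (2.0 kcal/mol of 3.2 kcal/mol): the direction carries to a further step, the size much less so. For the step at hand, 23.0 kcal/mol plus 3.2 kcal/mol gives 26.2 kcal/mol; in the conductor-like model of acetonitrile the calculation finds 25.0 kcal/mol, and that leaves 1.2 kcal/mol, inside the margin; the barrier in the gas phase, left as it is, lies 2.0 kcal/mol from the value computed in the conductor-like model of acetonitrile. On the same geometries the more reliable ωB97M-V/def2-TZVP gives this step a gas-phase barrier of 34.0 kcal/mol.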